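How high is the barrier that separates two open-chain molecules from the five-membered ring of `COC(=O)c1onc(Cl)c1C(C)(C)C`? Start with the drawing: `Cl[C:3]#[N+:2][O-:1].COC(=O)[C:6]#[C:5]C(C)(C)C>>COC(=O)[c:6]1[o:1][n:2][c:3](Cl)[c:5]1C(C)(C)C`. Partner A is `[O-:1][N+:2]#[C:3]Cl`, which bears O1, N2 and C3, and partner B is `COC(=O)[C:6]#[C:5]C(C)(C)C`, which bears C5 and C6.

Reading the structures: in partner A, chlorine sits on C3, O1 carries the formal negative charge and N2 the formal positive one. In partner B, a triple bond joins C5 and C6; C5 bears the tert-butyl group and C6 bears the ester group. Two bonds must form, C3-C5 and O1-C6, and the new ring then runs O1, N2, C3, C5, C6. Nothing has to break outright. The other changes sit in bonds already present: N2-O1, C3-N2 and C5-C6. Every carbon of the new ring carries a substituent: chlorine, tert-butyl or ester.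

Open points for later me. Does the path pass through an intermediate? How long are the two new contacts at the saddle point? What does each partner pay to get into shape? Where does the step end?

On the path itself, along the path the bonds change in one stage. The saddle point has the reacting atoms in a ring of five atoms, with C3-C5 at 2.34 Å and O1-C6 at 2.34 Å at the transition state. For comparison, the path ends with a C3-C5 distance of 1.44 Å at the product end of the path and an O1-C6 distance of 1.36 Å.

Now the electronic side of that geometry. By bond order is meant the Wiberg bond order in the IAO basis, at B3LYP-D3(BJ)/def2-SVP. How far have the new bonds come by the saddle point? The optimised structure has a bond order of 0.23 for C3-C5 at the transition state and a bond order of 0.17 for O1-C6. The three bonds already in place stand at a bond order of 1.45 for N2-O1, a bond order of 2.06 for C3-N2 and a bond order of 2.52 for C5-C6. The two forming bonds have made 17% of their change in bond order on average, and this is an early transition state.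

Next, energies. The level is ωB97M-V/def2-TZVP//B3LYP-D3(BJ)/def2-SVP in the gas phase and the energies are given in electronic energy, unless something else is named; a barrier is counted from the separated molecules. Which pairing of frontier orbitals has the narrower gap? In the calculation, the gap from the HOMO of partner B to the LUMO of partner A at B3LYP-D3(BJ)/def2-SVP, 6.9 eV, is larger than the gap from the HOMO of partner A to the LUMO of partner B at B3LYP-D3(BJ)/def2-SVP, 6.2 eV. Which partner pays the bigger bill for bending? Here, the electronic distortion energy of partner B at B3LYP-D3(BJ)/def2-SVP in the gas phase, 8.6 kcal/mol, is smaller than that of partner A, 12.7 kcal/mol. And what comes back once the two distorted partners interact? The 12.7 kcal/mol of electronic energy to distort partner A, the 8.6 kcal/mol of electronic energy to distort partner B and the electronic interaction energy of -14.1 kcal/mol between them add up to the barrier of 7.2 kcal/mol in electronic energy above the separated molecules at B3LYP-D3(BJ)/def2-SVP in the gas phase.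

How high is the barrier across the functionals at hand? The barrier in electronic energy above the separated molecules in the gas phase, always with the saddle point and the minima on both sides as optimised at B3LYP-D3(BJ)/def2-SVP, comes to 7.2 kcal/mol at B3LYP-D3(BJ)/def2-SVP, 16.5 kcal/mol at M06-2X/def2-TZVP, 11.0 kcal/mol at PBE0-D3(BJ)/def2-TZVP, 12.9 kcal/mol at ωB97X-D/6-311+G(d,p) and 12.7 kcal/mol at ωB97M-V/def2-TZVP. What does a continuum around the molecules do? Going from the gas phase to the SMD (solvation model based on density) continuum model of acetonitrile at B3LYP-D3(BJ)/def2-SVP, in electronic energy, raises the barrier, counted from the separated molecules, by 1.7 kcal/mol.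

Where does the step end? At `COC(=O)c1onc(Cl)c1C(C)(C)C`, with a -89.7 kcal/mol reaction energy in electronic energy between the separate, relaxed molecules of the two sides at ωB97M-V/def2-TZVP//B3LYP-D3(BJ)/def2-SVP in the gas phase.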